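`C[C-:9]([N+:3](C1CC1)=[CH2:2])[CH:6]=[C:7](C)[CH3:5]`

You have two bonds to deal with here, H5-C5 and H5-C2, and the labelled reaction shows where each one lies: `C[C-:9]([N+:3](C1CC1)=[CH2:2])[CH:6]=[C:7](C)[CH3:5]>>C/[C:9]([N:3](C1CC1)[CH3:2])=[CH:6]/[C:7](C)=[CH2:5]`. The step drawn here, read from left to right, is a [1,6] shift of hydrogen from a methyl group, cis to the dipole on the far carbon of the vinyl group, to the methylene end of a vinyl azomethine ylide, giving an N-methyl-1-aminodiene. What is the reactant? It is a neutral molecule with two formal charges, a positive one on N3 and a negative one on C9. N3 carries a cyclopropyl group, is joined to C9 by a single bond and is joined to the methylene carbon C2 by a double bond. What sits on C9? A methyl group and the vinyl carbon C6, which bears one hydrogen and is double-bonded to C7. C7 carries two methyl groups, and one of them is C5, the carbon that holds H5. Now the changes. H5-C5 breaks and H5-C2 forms. C5-C7 rises to a double bond, C7-C6 drops to a single bond, C6-C9 rises to a double bond and N3-C2 drops to a single bond. The product carries no formal charges: C2 is now a methyl group on N3, and C5 is a methylene end. Measured from the reactant at its lowest located minimum, the two barriers share one level, B3LYP-D3(BJ)/def2-SVP in the gas phase, which also gave geometries and harmonic frequencies; in this class one molecule passes through the saddle point. Vibrations keep half a quantum each even at absolute zero: the zero-point energy; its change on the way to the saddle point goes into the barrier. A barrier of 3.2 kcal/mol with zero-point energy stands beside this step's electronic barrier of 5.2 kcal/mol: the correction is -2.0 kcal/mol. Four in five corrections among 127 counted steps of this class fall between -2.1 kcal/mol and -1.2 kcal/mol; the median is -1.6 kcal/mol; the step told here lies inside that range. Taking 1.6 kcal/mol off the electronic barrier of each of these steps gave the one with zero-point energy to within 0.5 kcal/mol in at least four cases in five: the margin to keep. Tried on this step: 5.2 kcal/mol with 1.6 kcal/mol taken off comes to 3.6 kcal/mol; the calculation gives 3.2 kcal/mol: 0.4 kcal/mol off, inside the margin.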